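`COC(=O)c1ccc([C@@H:8]2[CH:2]=[CH:3][S:1]2)cc1>>COC(=O)c1ccc(/[CH:8]=[CH:2]/[CH:3]=[S:1])cc1`

`Fc1ccc([C@H:8]2[CH:2]=[CH:3][S:1]2)cc1>>Fc1ccc(/[CH:8]=[CH:2]/[CH:3]=[S:1])cc1`

The two reactions drawn here belong to one class: read from left to right, each is a four-electron ring opening of a 2H-thiete.

The single change between the two structures is one substituent on a phenyl ring: the 4-(methoxycarbonyl)phenyl member carries a methoxycarbonyl group where the 4-fluorophenyl member carries a fluorine atom. Each reactant is a four-membered ring of one sulfur atom and three carbon atoms, with one double bond in the ring. Around that ring, S1 is bonded to C3, C3 to C2 by the double bond, C2 to C8, and C8 back to S1. In both reactions one bond breaks, S1-C8, and the ring opens. In the same step C3-C2 drops to a single bond, C2-C8 rises to a double bond, and S1-C3 rises to a double bond. The phenyl ring stands directly on C8, one end of the breaking bond, and C8 also bears one hydrogen. The substituent that differs sits further off, on the ring carbon para to the one joined to C8. Each product is an open chain: the phenyl ring on C8, a double bond between C8 and C2 drawn trans, a single bond from C2 to C3, and a terminal double bond from C3 to S1, which makes it a thioaldehyde.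

Electronic energy and the gas phase apply to every barrier here; the energies at both levels rest on the geometries optimised at B3LYP-D3(BJ)/def2-SVP; a gap is called only where it is larger than 1.0 kcal/mol; both members' barriers are counted from the reactant at its lowest located minimum.

At B3LYP-D3(BJ)/def2-SVP, the 4-(methoxycarbonyl)phenyl member has a barrier of 15.2 kcal/mol and the 4-fluorophenyl member one of 14.0 kcal/mol: the 4-fluorophenyl member has the lower barrier, by 1.2 kcal/mol.

The 4-(methoxycarbonyl)phenyl member's barrier stands at 15.0 kcal/mol and the 4-fluorophenyl member's at 13.7 kcal/mol at B3LYP-D3(BJ)/def2-TZVP; the gap is 1.3 kcal/mol, and the lower barrier is the 4-fluorophenyl member's.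

Between B3LYP-D3(BJ)/def2-SVP and B3LYP-D3(BJ)/def2-TZVP the two barriers move by -0.2 kcal/mol (the 4-(methoxycarbonyl)phenyl member) and -0.3 kcal/mol (the 4-fluorophenyl member): the gap (the 4-fluorophenyl member's barrier less the 4-(methoxycarbonyl)phenyl member's) goes from -1.2 kcal/mol to -1.3 kcal/mol and so moves by 0.1 kcal/mol.

With 114 pairs of 91 reactions of this class counted, the median size of a barrier's move is 0.2 kcal/mol, that of a gap's move 0.3 kcal/mol; 0.6 kcal/mol or less is the move of eight gaps in ten; where the gap is called at B3LYP-D3(BJ)/def2-SVP, in 72 pairs, the order holds at B3LYP-D3(BJ)/def2-TZVP in 66, turns in none and is too close to call in 6; this pair is among those counted.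

For a further pair of this class, the gap at B3LYP-D3(BJ)/def2-SVP carries over to B3LYP-D3(BJ)/def2-TZVP as it is, within 0.6 kcal/mol in eight cases of ten; a single barrier moves no further here than a gap: 0.2 kcal/mol in the median against 0.3 kcal/mol; these numbers leave aside how near either level comes to the truth.

Worked on this pair: a move of 0.1 kcal/mol, within the allowance of 0.6 kcal/mol; and the order stands: the lower barrier is the 4-fluorophenyl member's at B3LYP-D3(BJ)/def2-SVP and at B3LYP-D3(BJ)/def2-TZVP.

How often such an estimate holds was counted on some computed cases of the class; for further cases it may hold less often.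

The barriers are better taken from ωB97M-V/def2-TZVP, which on the same geometries gives 22.9 kcal/mol for the 4-(methoxycarbonyl)phenyl member and 21.6 kcal/mol for the 4-fluorophenyl member.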